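What can be read off the drawings before any number is asked for? The hydrogen member is `C[c:7]1[cH:1][n:6][nH][c:5]1O` and the methyl member is `C[c:1]1[n:6][nH][c:5](O)[c:7]1C`. Each is a five-membered ring with two adjacent nitrogens. C5 bears the hydroxyl group, C7 bears a methyl group in both, and C1 lies between C7 and N6. The products are `C[C:7]1=[CH:1][N:6]2N[C:5]12O` and `C[C:1]1=[C:7](C)[C:5]2(O)N[N:6]12`. Across the ring, C5-N6 forms, and a ring of three atoms closes at the reacting centre.

Where does the one change sit? It is the group on C1, hydrogen in one case and methyl in the other. C1 takes no part in the new bond, but it is joined directly to N6, which does.

What would one say from the structures alone? The forecaster reasoned that the main cost would be common to both rings and that the substituent should only modulate it. It reasoned that C1 would become one end of a ring double bond, and that a methyl group there should stabilise that carbon. The forecaster thought that a part of the benefit of a more substituted product alkene would be felt already at the transition state. It expected the methyl group to get in the way of N6 somewhat, but judged that this should count for little. The forecaster concluded that the net change should be slight, with the dimethyl case expected to have the easier climb.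

What has to be fixed before an energy is quoted? The convention: what follows is electronic energy at ωB97M-V/def2-TZVP on geometries from B3LYP-D3(BJ)/def2-SVP in the gas phase wherever nothing else is named, with each barrier counted from the minimum at the reactant end of the path. How do the two barriers then compare? The calculation gives that the barrier in electronic energy above the minimum at the reactant end of the path at ωB97M-V/def2-TZVP//B3LYP-D3(BJ)/def2-SVP in the gas phase of the methyl member lies 2.9 kcal/mol below that of the hydrogen member. On the two barriers themselves: the blind forecast that the methyl member would have the lower barrier holds: the barrier in electronic energy above the minimum at the reactant end of the path at ωB97M-V/def2-TZVP//B3LYP-D3(BJ)/def2-SVP in the gas phase for the methyl member, 88.3 kcal/mol, is lower than that for the hydrogen member, 91.2 kcal/mol. On the size of the gap: the blind forecast of 1.5 kcal/mol for the gap by which the methyl member would lie below the other, both barriers taken in electronic energy above the minimum at the reactant end of the path at ωB97M-V/def2-TZVP//B3LYP-D3(BJ)/def2-SVP in the gas phase, came out 1.4 kcal/mol too small, which counts as a hit.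

How long is the new bond at each saddle point? According to the calculation, C5-N6 at the transition state of the hydrogen member, 1.83 Å, and that bond at the transition state of the methyl member, 1.83 Å, are about the same. Where along the path does the saddle point lie? The calculation finds that the transition state is central in both members. And where does the step end? By the calculation, the reaction energy in electronic energy between the minima at the two ends of the path at ωB97M-V/def2-TZVP//B3LYP-D3(BJ)/def2-SVP in the gas phase for the methyl member, 71.2 kcal/mol, is lower than that for the hydrogen member, 73.6 kcal/mol.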